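`C[C:6](N)=[CH2:1].C/[N:8]=[CH:2]\C`

The bonds to be made and changed among C1, C2, C6 and N8 stand in this drawing: `C[C:6](N)=[CH2:1].C/[N:8]=[CH:2]\C>>C[N:8]1[C@@:6](C)(N)[CH2:1][C@@H:2]1C`. In this step a carbon-carbon bond forms, a carbon-nitrogen bond forms, a carbon-carbon double bond becomes a single bond and a carbon-nitrogen double bond becomes a single bond; the steps of its class, steps that start from two molecules, taken from a public data set and computed anew, all share this pattern of bonds between the same elements. In the steps of one class the same bonds change and the same ones share an atom; the members have at most 10 non-hydrogen atoms.

One partner, `[CH2:1]=[C:6](C)N`, is an enamine: C6 carries a methyl group and an amino group and is double-bonded to C1, a methylene end. The other partner, `C/[CH:2]=[N:8]\C`, is an imine: C2 carries one hydrogen and a methyl group and is double-bonded to N8, which carries a methyl group. Neither molecule has a formal charge. The two double bonds meet end to end, with the methylene carbon facing the imine carbon and the imine nitrogen facing the carbon with the amino group. C2-C1 forms, and N8-C6 forms in the same step. C6-C1 drops to a single bond, and C2-N8 drops to a single bond. At the saddle point the reacting atoms form a ring of four atoms.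

The product, `C[C@H:2]1[CH2:1][C@:6](C)(N)[N:8]1C`, is a saturated four-membered ring with one nitrogen. N8 now bears three carbons, and C6 bears two nitrogens, its methyl group and C1. C1 is a ring methylene, and C2 is a ring carbon with one hydrogen and a methyl group. C2 and C6 are both drawn as stereocentres.

Both barriers are electronic energies in the gas phase, counted from the separated molecules, on geometries from B3LYP-D3(BJ)/def2-SVP. The barrier of this step: 47.4 kcal/mol at M06-2X/def2-TZVP; 46.2 kcal/mol at ωB97M-V/def2-TZVP; the move, -1.2 kcal/mol. That move has a median of -1.0 kcal/mol in its class (85 steps computed alike) and runs from -2.0 kcal/mol to -0.4 kcal/mol in eight of ten: this step lies inside that span. For a next step of this class computed alike: add the class's median to the barrier at M06-2X/def2-TZVP and allow for 1.0 kcal/mol: in eight of ten or more of these steps the sum lay that near the barrier at ωB97M-V/def2-TZVP. With nothing added this step's barriers at M06-2X/def2-TZVP and at ωB97M-V/def2-TZVP lie 1.2 kcal/mol apart; the class's median added gives a sum of 46.4 kcal/mol, 0.2 kcal/mol away: within the allowance. This step is one of the 85 steps counted.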